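How high is the barrier when the halves of this molecule turn past each other? Here is the drawing: `Cn1c2[c:9]([cH:3]cc(c2)OC)[c:7]([cH:6]1)-[n:1]1[c:5]2[cH:4]c(c(c(c2c[cH:8]1)OC)OC)OC`. The moving part is the bond N1-C7, and a five-membered ring sits at each end of it. The ring holding C7 carries a methyl group on its nitrogen, and its fused six-membered ring bears a single methoxy group. The ring holding N1 is fused to a six-membered ring bearing a run of methoxy groups. The motion is a rotation about the bond between two aromatic rings, through the plane. Of the four atoms beside the axis, C9 belongs to a fused ring, C6 bears a hydrogen, C5 belongs to a fused ring and C8 bears a hydrogen. In the flat form C5 lines up with C6, and C8 with C9. A forecast was made from the drawing alone, and the calculation came after it. A neural network potential named OrbMol v2 gave energies and geometries.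

The forecaster began with the bond joining the five-membered rings, whose wide outer angles splay the neighbours apart, and counted that as help. Each side of the flat form still carried a contact, with H4 pointing at H6 on one side and H8 pointing at H3 on the other, and the forecaster judged the strain moderate and roughly balanced. The methoxy groups and the nitrogen methyl were set aside as remote, acting only by enriching the rings a little. Conjugation across the bond seemed weak, as the nitrogen lone pair was already committed to its own ring, and the forecaster therefore pictured a clearly twisted minimum, a little past the usual angle for an aryl azole. The barrier was reckoned as the two contacts minus the small conjugation gain, with some relief from relaxing ring angles. The forecaster took this as the easier flat form, as the alternative set the two peri hydrogens against each other.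

Barriers start from the first minimum, in gas-phase electronic energy. The passage meets a 6.6 kcal/mol barrier. The path started from one initial conformer. For the barrier the forecast was 3.0 kcal/mol, 3.6 kcal/mol too low. End minus start is 0.1 kcal/mol, too little to call one the lower. The potential approximates ωB97M-V with def2-TZVPD. The geometry comes next. The twist of one ring against the other reads 0° at the transition state, against about 65° at the start and about 65° at the end. On the twist at the start the forecaster named 52°, which is about 13° too narrow. At the transition state the dihedral angle C5-N1-C7-C9 comes to 180°. Where C5 passes C6, H4···H6 closes to 1.80 Å at the saddle point. At the transition state, where C8 meets C9, H8···H3 is down to 1.79 Å. N1-C7 stays at 1.41 Å throughout. At the saddle point the angle C5-N1-C7 comes to 128°; it is 126° at the start and 126° at the end. The passage with C5 facing C9 was not computed.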